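Let us put the step on the board: `c1c(-c2c(cccc2)Cl)c(sc1)/[CH:7]=[N:10]\c1ccc(F)cc1.[C@@H]1([N:9](CCC1)[C:5]1=[CH:2]COCC1)[C:11](=O)[OH:4]>>c1ccc(c(-c2ccsc2[C@@H:7]([C@@H:2]2COCC/[C:5]2=[N+:9]2\[C@@H](CCC2)[C:11]([O-:4])=O)[NH:10]c2ccc(F)cc2)c1)Cl`. We begin with what sits around the reacting atoms. C7 carries one hydrogen and a thiophene ring, and that ring bears a chlorophenyl group. N10, doubly bonded to C7, carries a fluorophenyl ring. On the other side, C5 is bonded to N9, the nitrogen of the proline ring, and doubly bonded to C2, which carries one hydrogen. The pyranone proline enamine has a six-membered ring with one oxygen in it. Its carboxylic acid group, on the proline ring next to N9, holds H4 on O4.

Now we read off what must change. C7-C2 forms and N10-H4 forms, while H4-O4 breaks. N9-C5 becomes a double bond, and C5-C2 and N10-C7 each drop to a single bond. The product as drawn has a positive charge on N9 and a negative charge on O4. The change drawn is an addition of a proline enamine to an imine.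

How high is the barrier of this step, and does one number serve for it? Which kind of energy do we quote, and from where do we count?

Before we write any energy, barriers start from the separated molecules, in gas-phase electronic energy, except where stated. The source of both geometries and energies is the neural network potential OrbMol v2.

We take the bare electronic energy, and here the computation shows a 2.9 kcal/mol barrier in electronic energy above the separate molecules. Now we turn to the treatment of low modes after Grimme, which gives each vibration an entropy between that of a harmonic oscillator and that of a free rotor, nearer the rotor the softer the vibration, and leaves zero-point energy and enthalpy harmonic. Free energy brings us an 18.3 kcal/mol barrier in free energy (298 K and 1 atm, low modes treated after Grimme) above the separate molecules. The barrier measured from the separate molecules grows by 15.4 kcal/mol once free energy takes the place of electronic energy. A single starting conformer stands behind the barrier.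

From where do we count when two molecules meet? The electronic barrier is 15.2 kcal/mol higher from the complex of both partners than from the separated molecules. Back in electronic energy, the same saddle point carries an 18.1 kcal/mol barrier in electronic energy above the partners' complex. In free energy, it carries a 19.0 kcal/mol barrier in free energy above the two partners' complex.

The step has a -0.4 kcal/mol reaction energy in electronic energy from one end of the path to the other (counted from the reactants' complex, not from the separate molecules). The potential stands in for ωB97M-V with def2-TZVPD. One shift fitted to DFT on similar steps lowered the energy of the saddle point by three tenths of a kcal/mol. Zero-point energy is missing from the electronic energies, while a hydrogen moves in this step.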